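`COC[C@@H:1](C)[CH2:3][N+:2](C)(C)[O-:8]>>COC[C:1](C)=[CH2:3].C[N:2](C)[OH:8]`

`C[C@@H:1](C(F)(F)F)[CH2:3][N+:2](C)(C)[O-:8]>>C[C:1](C(F)(F)F)=[CH2:3].C[N:2](C)[OH:8]`

The two reactions drawn here belong to one class: read from left to right, each is a Cope elimination.

The methoxymethyl member and the trifluoromethyl member share the whole reacting end of the molecule. Each reactant is an amine oxide: N2 carries a formal positive charge and two methyl groups, and it is bonded to O8, which carries a formal negative charge, and to the methylene carbon C3. C3 is joined to C1, a stereocentre that holds H1 and a methyl group. The bond changes are the same in both reactions. H1-O8 forms, H1-C1 breaks and C3-N2 breaks, so two bonds break and one forms, and C1-C3 rises to a double bond. The one group that is changed is the fourth substituent on C1, so it stands directly on an atom that loses a bond. In the methoxymethyl member this substituent is a methylene carbon bonded to C1 and to the methoxy oxygen. In the trifluoromethyl member it is a carbon carrying three fluorines. Each reaction gives two neutral products. One is dimethylhydroxylamine, with the former H1 on O8, and it is identical for both members. The other is an alkene with a terminal methylene at C3, and it keeps the changed group and the methyl group on C1, which is no longer a stereocentre.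

The numbers compared are barriers at B3LYP-D3(BJ)/def2-SVP in the gas phase; a gap is called only where it is larger than 1.0 kcal/mol; the geometries come from B3LYP-D3(BJ)/def2-SVP for both kinds of energy, the harmonic frequencies from the same level; either member's barrier starts from the reactant at its lowest located minimum; for the free energies every molecule counts as an ideal gas at 1 atm and 298.15 K.

The methoxymethyl member comes to a barrier of 19.0 kcal/mol in electronic energy, the trifluoromethyl member to one of 15.8 kcal/mol: the two lie 3.2 kcal/mol apart, and the trifluoromethyl member has the lower barrier.

The barriers in free energy are 14.6 kcal/mol for the methoxymethyl member and 11.2 kcal/mol for the trifluoromethyl member; the gap is 3.4 kcal/mol, and the lower barrier is the trifluoromethyl member's.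

The change from electronic energy to free energy moves the methoxymethyl member's barrier by -4.4 kcal/mol and the trifluoromethyl member's by -4.6 kcal/mol; taken as the trifluoromethyl member's barrier less the methoxymethyl member's, the gap is -3.2 kcal/mol in electronic energy and -3.4 kcal/mol in free energy, a move of 0.2 kcal/mol.

For the 65 pairs counted in this class, which 82 reactions make up, the sizes of the moves have these medians: 4.5 kcal/mol for a barrier, 0.9 kcal/mol for a gap; for eight of ten gaps the move is 1.5 kcal/mol or less; of the 57 pairs whose gap is called in electronic energy, the order in free energy is the same in 46, the reverse in none and too close to call in 11; this pair is among those counted.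

As for a further pair of this class, the gap in electronic energy carries over to free energy as it is, within 1.5 kcal/mol in eight cases of ten; a single barrier is another matter: its median move, 4.5 kcal/mol, is at least twice the gap's, 0.9 kcal/mol; none of these numbers says how accurate the harmonic treatment is.

With 0.2 kcal/mol, the move of this pair's gap lies within the allowance of 1.5 kcal/mol; the pair's order holds: the trifluoromethyl member has the lower barrier in electronic energy and in free energy.

How often such an estimate holds was counted on some computed cases of the class; for further cases it may hold less often.

On the same geometries the more reliable ωB97M-V/def2-TZVP gives electronic barriers of 28.8 kcal/mol for the methoxymethyl member and 23.5 kcal/mol for the trifluoromethyl member.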